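Look at what sits on the reacting atoms in `C1C[C:7](=[CH2:8])[C:4]1=[CH2:6].C/[N:5]=[CH:1]/c1ccoc1>>C[N:5]1[CH2:8][C:7]2=[C:4](CC2)[CH2:6][C@H:1]1c1ccoc1`. In the first molecule, C4 and C7 are neighbours in a four-membered ring, and each carries an exocyclic methylene end: C6 on C4, C8 on C7. In the second molecule, the imine carbon C1 bears a furan ring and one hydrogen, and the imine nitrogen N5 bears a methyl group. What must change? C6-C1 forms and C8-N5 forms, closing a six-membered ring through N5, C1, C6, C4, C7 and C8. In the same step, C1-N5, C6-C4 and C7-C8 drop to single bonds, and C4-C7 rises to a double bond inside the four-membered ring.

The step drawn here, read from left to right, is a hetero-Diels-Alder reaction of a diene with a heterodienophile.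

What should that mean for the energy? The forecaster reasoned that the four-membered ring kept the two double bonds locked in a reactive arrangement. It expected no conformational penalty from that diene. The forecaster judged the imine to be unactivated. It expected a poor frontier-orbital match between the two partners. The forecaster reasoned that turning two pi bonds into two sigma bonds would release much energy. It expected part of that gain to go with the carbon-nitrogen pi bond and with the conjugation between imine and furan. It expected the shift of the double bonds into the four-membered ring to cost some of the gain as well.

Before any number, you need the convention: what follows is electronic energy at ωB97M-V/def2-TZVP on geometries from B3LYP-D3(BJ)/def2-SVP in the gas phase, with each barrier counted from the separated molecules, wherever nothing else is named. The path computed for this step runs through the endo saddle point, though the exo one is lower in energy. How high is the climb? The step has a barrier that comes to 26.6 kcal/mol in electronic energy above the separated molecules at ωB97M-V/def2-TZVP//B3LYP-D3(BJ)/def2-SVP in the gas phase. The blind forecast of 24.0 kcal/mol for the barrier in electronic energy above the separated molecules at ωB97M-V/def2-TZVP//B3LYP-D3(BJ)/def2-SVP in the gas phase came out 2.6 kcal/mol too low.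

Now keep the same saddle point and change the kind of energy. With zero-point energy you reach a barrier that comes to 28.4 kcal/mol in electronic energy with zero-point energy above the separated molecules at ωB97M-V/def2-TZVP//B3LYP-D3(BJ)/def2-SVP in the gas phase. Enthalpy brings a barrier that comes to 27.6 kcal/mol in enthalpy above the separated molecules at ωB97M-V/def2-TZVP//B3LYP-D3(BJ)/def2-SVP in the gas phase. In free energy the calculation has a barrier that comes to 41.7 kcal/mol in free energy (harmonic, 1 atm) above the separated molecules at ωB97M-V/def2-TZVP//B3LYP-D3(BJ)/def2-SVP in the gas phase. The treatment of low modes after Grimme leads to a barrier that comes to 42.2 kcal/mol in free energy (low modes after Grimme, 1 atm) above the separated molecules at ωB97M-V/def2-TZVP//B3LYP-D3(BJ)/def2-SVP in the gas phase.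

The standard state is the reference at which a free energy is quoted: a pressure for a gas, a molar concentration for a dissolved species. At the molar state you read a barrier that comes to 39.8 kcal/mol in free energy (harmonic, 1 M) above the separated molecules at ωB97M-V/def2-TZVP//B3LYP-D3(BJ)/def2-SVP in the gas phase. With the Grimme low modes at the molar state, the figure is a barrier that comes to 40.3 kcal/mol in free energy (low modes after Grimme, 1 M) above the separated molecules at ωB97M-V/def2-TZVP//B3LYP-D3(BJ)/def2-SVP in the gas phase.

From where do you count? So far the zero was the separated molecules. The other zero is the complex of the two partners. That zero carries a barrier that comes to 31.2 kcal/mol in electronic energy above the complex of the two partners at ωB97M-V/def2-TZVP//B3LYP-D3(BJ)/def2-SVP in the gas phase. With the Grimme low modes it carries a barrier that comes to 34.1 kcal/mol in free energy (low modes after Grimme, 1 atm) above the complex of the two partners at ωB97M-V/def2-TZVP//B3LYP-D3(BJ)/def2-SVP in the gas phase. How far apart do the two zeros lie? Counted from the complex of the two partners the barrier in electronic energy at B3LYP-D3(BJ)/def2-SVP in the gas phase is 6.5 kcal/mol higher than counted from the separated molecules. One caution: in a basis of this size each partner borrows the other's basis functions once the two are close, which lowers the complex and the transition state by a few kcal/mol against the separated molecules (basis-set superposition).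

Where does the step lead? The path ends with a reaction energy that comes to -22.1 kcal/mol in electronic energy between the minima at the two ends of the path at ωB97M-V/def2-TZVP//B3LYP-D3(BJ)/def2-SVP in the gas phase. The same path also has a reaction energy that comes to -18.3 kcal/mol in electronic energy between the minima at the two ends of the path at B3LYP-D3(BJ)/def2-SVP in the gas phase. The separate molecules show a reaction energy that comes to -28.1 kcal/mol in electronic energy between the separate, relaxed molecules of the two sides at ωB97M-V/def2-TZVP//B3LYP-D3(BJ)/def2-SVP in the gas phase. The blind forecast of -30.0 kcal/mol for the reaction energy in electronic energy between the separate, relaxed molecules of the two sides at ωB97M-V/def2-TZVP//B3LYP-D3(BJ)/def2-SVP in the gas phase came out 1.9 kcal/mol too low, which counts as a hit.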